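Student: When I quote a barrier for this hydrogen shift, how much does the number depend on the level at which it is evaluated?

Tutor: Let us begin with the molecule as it is drawn, `[H]/[N:6]=[CH:2]/OC(N)=O`. C2 is doubly bonded to N6 and carries three things: the hydrogen H2, the nitrogen N6, and an oxygen that leads on to a carbamate group, that is, a carbonyl carbon with an amino group on it. N6 has one hydrogen of its own. Now look at the product, `NC(=O)O[C-:2]=[NH2+:6]`. H2 has left the carbon and sits on the nitrogen. Two bonds change: C2-H2 breaks and N6-H2 forms. C2 and N6 are direct neighbours, so the hydrogen moves from one atom to the atom next to it. In the product N6 holds two hydrogens and is drawn with a positive formal charge, while C2, now bound only to the oxygen and to N6, is drawn with a negative one. The carbamate group stays as it was drawn.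

That is what the structures tell us. What stays open are the energies. How high is the saddle point for this shift above the starting minimum? And what happens to that height when the same stationary points are evaluated at other levels?

Before any energy, the convention: the level is B3LYP-D3(BJ)/def2-SVP in the gas phase and the energies are given in electronic energy, unless something else is named; a barrier is counted from the minimum at the reactant end of the path. The saddle point and the minima on both sides of it were optimised at that level, and every other level is a single point on those geometries.

Take the shifts one by one. As for the dispersion term, at B3LYP-D3(BJ)/def2-SVP, in electronic energy, the D3(BJ) dispersion term moves the barrier, counted from the minimum at the reactant end of the path, by 0.2 kcal/mol, which counts as about the same. Next comes a level with another functional and another basis set: set against B3LYP-D3(BJ)/def2-SVP, M06-2X/def2-TZVP//B3LYP-D3(BJ)/def2-SVP moves the barrier, counted from the minimum at the reactant end of the path, by 0.5 kcal/mol, which counts as about the same, both in electronic energy in the gas phase. For the last level, set against B3LYP-D3(BJ)/def2-SVP, ωB97M-V/def2-TZVP//B3LYP-D3(BJ)/def2-SVP lowers the barrier, counted from the minimum at the reactant end of the path, by 2.3 kcal/mol, both in electronic energy in the gas phase.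

Now the heights themselves, in the same order of levels. For the transfer of H2 from C2 to N6, the barrier in electronic energy above the minimum at the reactant end of the path in the gas phase, always with the saddle point and the minima on both sides as optimised at B3LYP-D3(BJ)/def2-SVP, comes to 87.0 kcal/mol at B3LYP-D3(BJ)/def2-SVP, 86.8 kcal/mol at B3LYP/def2-SVP, 86.5 kcal/mol at M06-2X/def2-TZVP and 84.7 kcal/mol at ωB97M-V/def2-TZVP.

You also asked me earlier where the product ends up relative to the starting imine. At the geometry's own level the calculation finds a reaction energy of 28.2 kcal/mol in electronic energy between the minima at the two ends of the path at B3LYP-D3(BJ)/def2-SVP in the gas phase. With the dispersion term left out, the two minima are separated by a reaction energy of 27.9 kcal/mol in electronic energy between the minima at the two ends of the path at B3LYP/def2-SVP//B3LYP-D3(BJ)/def2-SVP in the gas phase. The third level yields a reaction energy of 26.0 kcal/mol in electronic energy between the minima at the two ends of the path at M06-2X/def2-TZVP//B3LYP-D3(BJ)/def2-SVP in the gas phase. The fourth level comes out with a reaction energy of 25.0 kcal/mol in electronic energy between the minima at the two ends of the path at ωB97M-V/def2-TZVP//B3LYP-D3(BJ)/def2-SVP in the gas phase.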